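`COC(=O)C[C:7]#[N+:3][S-:5].c1coc([CH:9]=[CH2:1])n1`

You asked me this: when the group on C9 of the alkene is exchanged, what happens to the barrier of this ring closure, and which other quantities change from member to member?

Let us begin with the drawings, and take one member as our example: `COC(=O)C[C:7]#[N+:3][S-:5].c1coc([CH:9]=[CH2:1])n1>>COC(=O)C[C:7]1=[N:3][S:5][C@H:9](c2ncco2)[CH2:1]1`. All four members use the same first reactant, `COC(=O)C[C:7]#[N+:3][S-:5]`. Read its reacting atoms along the chain: C7, N3, S5. C7 carries a methylene group, and that methylene carries the ester group. N3 has only C7 and S5 as neighbours and bears the formal positive charge. S5 sits at the end of the chain and bears the formal negative charge. The second reactant is an alkene with two reacting carbons. C1 is the bare methylene end, with only hydrogens on it. C9 carries one hydrogen and the group that varies.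

What the members share is the list of bonds. C7-C1 forms, and S5-C9 forms. C1-C9 drops to a single bond. The link between C7 and N3, drawn as a triple bond in the reactant, is drawn as a double bond in the product. The product is a five-membered ring holding one nitrogen and one sulfur. The ester group stays outside that ring, on its methylene, in every member.

Now look at what differs. The four alkenes are `[CH2:1]=[CH:9]c1ncco1` with the oxazol-2-yl group, `[CH2:1]=[CH:9]C(N)=O` with the carbamoyl group, `[CH2:1]=[CH:9]C=O` with the formyl group and `[CH2:1]=[CH:9]C(=O)OC` with the methoxycarbonyl group. In each one the group sits directly on C9, the carbon that takes up the sulfur, and two bonds away from C1. Nothing else changes between the members.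

As drawn, three of these groups belong together. Carbamoyl, formyl and methoxycarbonyl each reach C9 through a carbon with a double bond to oxygen. They differ in the third neighbour of that carbon: a nitrogen in the carbamoyl group, a hydrogen in the formyl group, and an oxygen bearing a methyl in the methoxycarbonyl group. The oxazol-2-yl group is a case of its own. It is a five-membered ring holding one oxygen and one nitrogen. C9 is bonded to a ring carbon, and that ring carbon has the oxygen and the nitrogen as neighbours.

That gives us a set of three and a set of one, and several open questions. How high is each barrier? Does the reaction energy shift from member to member? How long is the forming C7-C1 contact at the transition state, how far has each new bond come, and what do the charges on the two atoms that meet at the varied end look like?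

We need a convention for the energies: unless something else is named, an energy here is an electronic energy at ωB97M-V/def2-TZVP on geometries from B3LYP-D3(BJ)/def2-SVP in the gas phase, and a barrier is counted from the separated molecules. Take the oxazol-2-yl group and the carbamoyl group as one pair. In the calculation, the barrier in electronic energy above the separated molecules at ωB97M-V/def2-TZVP//B3LYP-D3(BJ)/def2-SVP in the gas phase for the carbamoyl member, 4.1 kcal/mol, is lower than that for the oxazol-2-yl member, 5.4 kcal/mol. As for the other pair, the barrier in electronic energy above the separated molecules at ωB97M-V/def2-TZVP//B3LYP-D3(BJ)/def2-SVP in the gas phase for the formyl member, 4.4 kcal/mol, and that for the methoxycarbonyl member, 4.3 kcal/mol, are about the same. Overall there is a range of 1.3 kcal/mol between the lowest and the highest value of the barrier in electronic energy above the separated molecules at ωB97M-V/def2-TZVP//B3LYP-D3(BJ)/def2-SVP in the gas phase in the series.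

Now the reaction energies, in the order in which we took the alkenes. The calculation has a reaction energy of -53.6 kcal/mol in electronic energy between the separate, relaxed molecules of the two sides at ωB97M-V/def2-TZVP//B3LYP-D3(BJ)/def2-SVP in the gas phase for the oxazol-2-yl member. Next comes a reaction energy of -55.2 kcal/mol in electronic energy between the separate, relaxed molecules of the two sides at ωB97M-V/def2-TZVP//B3LYP-D3(BJ)/def2-SVP in the gas phase for the carbamoyl member. Then comes a reaction energy of -54.3 kcal/mol in electronic energy between the separate, relaxed molecules of the two sides at ωB97M-V/def2-TZVP//B3LYP-D3(BJ)/def2-SVP in the gas phase for the formyl member. Beside these stands a reaction energy of -54.5 kcal/mol in electronic energy between the separate, relaxed molecules of the two sides at ωB97M-V/def2-TZVP//B3LYP-D3(BJ)/def2-SVP in the gas phase for the methoxycarbonyl member.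

To look inside the transition state we need one more convention: charges are IAO charges and bond orders are Wiberg bond orders in the IAO basis, at B3LYP-D3(BJ)/def2-SVP. Where on the path does that point lie? In the calculation, the transition state is early in all four members.

What distance separates the two carbons that are bonding? The optimised structures have a C7-C1 distance of 2.19 Å at the transition state of the oxazol-2-yl member and a C7-C1 distance of 2.19 Å at the transition state of the carbamoyl member. The other pair has a C7-C1 distance of 2.22 Å at the transition state of the formyl member and a C7-C1 distance of 2.21 Å at the transition state of the methoxycarbonyl member.

How far has each new bond come, member by member? Here C7-C1 has made 30% of its change in bond order at the transition state of the oxazol-2-yl member, and S5-C9 has made 20% of its change in bond order. Likewise C7-C1 has made 30% of its change in bond order at the transition state of the carbamoyl member, and S5-C9 has made 22% of its change in bond order. Turning to the formyl group, C7-C1 has made 28% of its change in bond order at the transition state of the formyl member, and S5-C9 has made 18% of its change in bond order. With the methoxycarbonyl group, C7-C1 has made 29% of its change in bond order at the transition state of the methoxycarbonyl member, and S5-C9 has made 21% of its change in bond order.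

That leaves the charges, and C9 is the natural place to start, as the atom that carries the varied group. At this atom, in rising order of the charge on C9 at the transition state: the carbamoyl member, -0.19 e, and the formyl member, -0.19 e, and the methoxycarbonyl member, -0.19 e, about the same; the oxazol-2-yl member, -0.15 e. What about the sulfur that is bonding to it? The calculation finds S5 with a charge of 0.01 e at the transition state of the oxazol-2-yl member and S5 with a charge of 0.02 e at the transition state of the carbamoyl member. The other pair has S5 with a charge of 0.05 e at the transition state of the formyl member and S5 with a charge of 0.04 e at the transition state of the methoxycarbonyl member.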